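The cyclopropyl member: `[N-:3]=[N+:9]=[O:5].C1CC1[CH:6]=[CH2:4]>>C1CC1[C@@H:6]1[O:5][N:9]=[N:3][CH2:4]1`

The cyclobutyl member: `[N-:3]=[N+:9]=[O:5].C1CC([CH:6]=[CH2:4])C1>>C1CC([C@@H:6]2[O:5][N:9]=[N:3][CH2:4]2)C1`

The two reactions shown share their class: either one, taken from left to right as drawn, is a 1,3-dipolar cycloaddition of nitrous oxide to an alkene.

One thing separates the two: the carbon ring on C6 has three atoms in the cyclopropyl member and four in the cyclobutyl member. On the left-hand side of each reaction stand two separate molecules: nitrous oxide, a chain of N3, N9 and O5 with a formal negative charge on N3 and a formal positive charge on N9, and an alkene whose double bond joins C6, which carries the carbon ring, to C4, a methylene end. On the right-hand side stands one molecule, with a five-membered ring of O5, N9, N3, C4 and C6. It has two bonds that the left-hand side lacks: O5-C6 and N3-C4. C6-C4 drops to a single bond, O5-N9 drops to a single bond, and the formal charges are gone. On both sides, the changed group sits directly on C6, an atom whose bonds change.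

Two reaction energies within 1.0 kcal/mol of each other are too close to call; otherwise the more negative one is named as the lower; both reaction energies are defined alike: the difference between the separate, relaxed molecules of the two sides, with the left-hand side subtracted; reactants and products keep the structures optimised at B3LYP-D3(BJ)/def2-SVP, at whichever level their energy is computed; the four reaction energies are electronic energies, computed for the gas phase.

At B3LYP/def2-SVP the reaction energy of the cyclopropyl member is -4.1 kcal/mol and that of the cyclobutyl member -5.6 kcal/mol: a difference of 1.5 kcal/mol, and the cyclobutyl member lies lower.

At B3LYP-D3(BJ)/def2-SVP, -8.5 kcal/mol is computed as the reaction energy of the cyclopropyl member, -10.3 kcal/mol as that of the cyclobutyl member: a difference of 1.8 kcal/mol, and the cyclobutyl member lies lower.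

On paper, the cyclobutyl member's reaction forwards and the cyclopropyl member's backwards add up to an exchange, whose energy is the cyclobutyl member's reaction energy less the cyclopropyl member's.

Putting B3LYP-D3(BJ)/def2-SVP in place of B3LYP/def2-SVP shifts the cyclopropyl member's reaction energy by -4.4 kcal/mol and the cyclobutyl member's by -4.7 kcal/mol; the difference was -1.5 kcal/mol and becomes -1.8 kcal/mol: a change of 0.3 kcal/mol.

From 124 reactions of this class 107 pairs were formed and counted: one reaction energy shifts by 5.0 kcal/mol and a pair's difference by 0.5 kcal/mol (median sizes); in eight pairs out of ten the difference changes by 0.8 kcal/mol at most; for the 79 pairs that can be ranked at B3LYP/def2-SVP, the ranking at B3LYP-D3(BJ)/def2-SVP is the same in 71, reversed in none and too close to call in 8; this pair is part of that count.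

In the case of one more pair from this class, the difference at B3LYP/def2-SVP is kept as the estimate at B3LYP-D3(BJ)/def2-SVP, with 0.8 kcal/mol either way covering eight cases out of ten; the lower member stays the lower in 71 of 79 pairs that can be ranked; one reaction energy alone shifts by 5.0 kcal/mol in the median, at least double the 0.5 kcal/mol of a difference; agreement between the two settings is counted; the accuracy of either level is a separate matter.

The rule, applied to this pair, misses by 0.3 kcal/mol, within the 0.8 kcal/mol allowed; and the cyclobutyl member keeps the lower reaction energy from B3LYP/def2-SVP to B3LYP-D3(BJ)/def2-SVP.

How often such an estimate holds was counted on some computed cases of the class; for further cases it may hold less often.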